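In the reaction `COC[NH2+:9][BH3-:1].FC(F)C[CH:5]=[O:4]>>COC[NH:9][BH2:1].FC(F)C[CH2:5][OH:4]`, N9 of the amine borane carries a methoxymethyl group beside H9 and is bonded to B1, which carries H1. As drawn, N9 bears the positive formal charge and B1 the negative one. On the other side, O4 is doubly bonded to the aldehyde carbon C5, and the methylene group next to C5 bears a difluoromethyl end. As drawn, from left to right, this step is a transfer of two hydrogens from an amine borane to a carbonyl group. Read off the drawing, H1-C5 and H9-O4 form, B1-H1 and H9-N9 break, and C5-O4 drops to a single bond.

The forecaster reasoned that a weak bond to boron and a polarized bond to nitrogen would be traded for strong bonds to carbon and oxygen. It reasoned that the dative boron-nitrogen bond would gain partial double-bond character. The forecaster concluded that the balance should be clearly downhill. The forecaster thought that the difluoromethyl group would make C5 more electrophilic and ease the hydride transfer. It reasoned that the methoxymethyl group would make H9 more acidic but would reduce the hydridic character at B1. The forecaster judged that these effects would roughly cancel and that the barrier should lie near that of the unsubstituted parent.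

For what comes next, the level is ωB97M-V/def2-TZVP//B3LYP-D3(BJ)/def2-SVP in the gas phase, the energies are given in electronic energy and a barrier is counted from the separated molecules, unless something else is named. The calculation finds a barrier that comes to 4.9 kcal/mol in electronic energy above the separated molecules at ωB97M-V/def2-TZVP//B3LYP-D3(BJ)/def2-SVP in the gas phase. The blind forecast of 21.0 kcal/mol for the barrier in electronic energy above the separated molecules at ωB97M-V/def2-TZVP//B3LYP-D3(BJ)/def2-SVP in the gas phase proved 16.1 kcal/mol too high.

The discussion now moves through the kinds of energy. Next comes a barrier that comes to 4.8 kcal/mol in electronic energy with zero-point energy above the separated molecules at ωB97M-V/def2-TZVP//B3LYP-D3(BJ)/def2-SVP in the gas phase. Then stands a barrier that comes to 4.0 kcal/mol in enthalpy above the separated molecules at ωB97M-V/def2-TZVP//B3LYP-D3(BJ)/def2-SVP in the gas phase. The step to free energy brings a barrier that comes to 16.9 kcal/mol in free energy (harmonic, 1 atm) above the separated molecules at ωB97M-V/def2-TZVP//B3LYP-D3(BJ)/def2-SVP in the gas phase. The treatment of the low modes yields a barrier that comes to 18.2 kcal/mol in free energy (low modes after Grimme, 1 atm) above the separated molecules at ωB97M-V/def2-TZVP//B3LYP-D3(BJ)/def2-SVP in the gas phase. The standard state of a free energy for dissolved molecules fixes a concentration, the molar one, in place of the pressure of a gas. That state brings a barrier that comes to 15.0 kcal/mol in free energy (harmonic, 1 M) above the separated molecules at ωB97M-V/def2-TZVP//B3LYP-D3(BJ)/def2-SVP in the gas phase. Its counterpart is a barrier that comes to 16.3 kcal/mol in free energy (low modes after Grimme, 1 M) above the separated molecules at ωB97M-V/def2-TZVP//B3LYP-D3(BJ)/def2-SVP in the gas phase.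

The next question is where the count begins. The calculation also has a barrier that comes to 12.0 kcal/mol in electronic energy above the complex of the two partners at ωB97M-V/def2-TZVP//B3LYP-D3(BJ)/def2-SVP in the gas phase. The same zero yields a barrier that comes to 12.7 kcal/mol in free energy (harmonic, 1 M) above the complex of the two partners at ωB97M-V/def2-TZVP//B3LYP-D3(BJ)/def2-SVP in the gas phase. Counted from the complex of the two partners the barrier in electronic energy at B3LYP-D3(BJ)/def2-SVP in the gas phase is 9.9 kcal/mol higher than counted from the separated molecules. The depth of the complex is no sharp number here: in a double-zeta basis close partners borrow each other's basis functions, and that lowers both the complex and the transition state by a few kcal/mol against the separated molecules.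

The last question is where the step leads. The two sides stand at a reaction energy that comes to -25.0 kcal/mol in electronic energy between the separate, relaxed molecules of the two sides at ωB97M-V/def2-TZVP//B3LYP-D3(BJ)/def2-SVP in the gas phase. The blind forecast of -19.0 kcal/mol for the reaction energy in electronic energy between the separate, relaxed molecules of the two sides at ωB97M-V/def2-TZVP//B3LYP-D3(BJ)/def2-SVP in the gas phase proved 6.0 kcal/mol too high. The path closes with a reaction energy that comes to -21.7 kcal/mol in electronic energy between the minima at the two ends of the path at ωB97M-V/def2-TZVP//B3LYP-D3(BJ)/def2-SVP in the gas phase. Beside it stands a reaction energy that comes to -20.6 kcal/mol in electronic energy between the minima at the two ends of the path at B3LYP-D3(BJ)/def2-SVP in the gas phase.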